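`c1(cc2cc([CH2:4][N:7]([CH2:3]c3cccs3)[C:5]([c:2]3scc[cH:6]3)=[O:1])c(=O)[nH]c2cc1)C`

On the amide nitrogen N7 hang a pair of methylene groups, and on the carbonyl carbon C5 sit the oxygen O1 and a thiophene carbon, C2. The methylene C4 carries a methylated quinolinone, a benzene ring fused to a lactam ring, and it joins that lactam at the carbon beside the lactam carbonyl. The methylene C3 carries a thiophene ring through the carbon next to its sulfur. The acyl thiophene also joins C5 through the carbon next to its sulfur, and C6 is the ring neighbour of C2 on the other side. Let us put it on the board: `c1(cc2cc([CH2:4][N:7]([CH2:3]c3cccs3)[C:5]([c:2]3scc[cH:6]3)=[O:1])c(=O)[nH]c2cc1)C`. No bond forms or breaks: this is a turn about the carbon-nitrogen bond of a tertiary amide. We take C5-N7 as the axis and let the nitrogen end turn against the carbonyl end, carrying C4 and C3 around with it. Both geometries and energies stem from OrbMol v2 (a neural network potential). The drawing gives us the connections and leaves the shape open, and we write our questions beside it. Which methylene faces O1 at each end of the turn? How far does the axis stretch on the way up, and does N7 pucker? Does the acyl thiophene stay still while this happens, or does it take part? What does the top cost, and do the two ends differ in energy?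

We begin at the ends of the turn. In the first minimum C4 stands on the side of O1, and in the second minimum C3 does. The torsion angle O1-C5-N7-C4 is about 5° in the first minimum, 73° at the saddle and about 160° in the second minimum. The torsion angle O1-C5-N7-C3 runs from about -155° through -71° at the transition state to about -5°. Now we stop the motion halfway and read the axis and its nitrogen. At the saddle point C4 and C3 straddle the carbonyl plane and lean toward O1. C5-N7 stands at 1.43 Å at the saddle, against 1.37 Å in the first minimum and 1.36 Å in the second minimum. The angle sum at N7 moves from 356° through about 350° in the transition structure to 358°. We move our chalk one bond along, to the link between the carbonyl and the acyl thiophene. A turn about C5-C2 comes with the motion. The tilt about C5-C2, counted from flat, goes from about 40° in the first minimum to about 0° in the transition state and to about 35° in the second minimum. At the transition state C5-C2 stands at 1.47 Å; it is 1.49 Å in the first minimum and 1.49 Å in the second minimum. OrbMol v2 stands in for ωB97M-V/def2-TZVPD. With the shapes on the board, we turn to the energies. Energies are gas-phase electronic energy, measured from the starting form, unless said otherwise. The path crosses a saddle point 14.4 kcal/mol above the start in electronic energy and carries a barrier of 14.1 kcal/mol in free energy (298 K, one atmosphere, Grimme's treatment of low modes). The path was traced from a single starting conformer. We set the two ends side by side. The end minus the start is 0.2 kcal/mol in electronic energy, too little to call one the lower. In free energy at 298 K, end minus start is 0.3 kcal/mol. One last note goes on the board. Only one of the two ways over the top was calculated.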